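The ring of atoms in which the bonds change belongs to the saddle point of `C[C:3](=O)[CH:5](C)[C:4](N)=[O:2]>>C[C:3](=O)[O:2]/[C:4](N)=[CH:5]/C`, and it has four members: C3, C5, C4 and O2. A carbon-oxygen bond forms, a carbon-carbon bond breaks, a carbon-carbon single bond becomes a double bond and a carbon-oxygen double bond becomes a single bond: this step and the other members of its class, steps that start from one molecule, taken from two public data sets and computed anew, share this pattern of bonds. The class takes in which changing bonds share an atom and leaves out all else in a structure; in size the members go up to 10 non-hydrogen atoms.

What is the reactant? It is an open-chain beta-keto amide with no formal charge on any atom. C5 bears a methyl group and one hydrogen, and it stands between two carbonyl carbons. C3 is the ketone carbon, with a methyl group and its own oxygen; together with these it forms an acetyl group on C5. C4 is the amide carbon, with an amino group, and O2 is its carbonyl oxygen.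

Which bonds change, and between which atoms? C3-O2 forms, joining the ketone carbon to the amide oxygen. C3-C5 breaks, and this parts the acetyl group from the carbon that held it. C4-C5 rises to a double bond. C4-O2 drops to a single bond.

What is new in the product? It is an isomer of the reactant, an enol ester. The acetyl group now stands on O2, which links it to C4, and a new carbon-carbon double bond joins C4, bearing the amino group, to C5, bearing the methyl group and the hydrogen.

One level throughout, B3LYP-D3(BJ)/def2-SVP, geometries and harmonic frequencies included; 298.15 K, an ideal gas at 1 atm; in this class one molecule passes through the saddle point; each barrier is taken from the minimum at the reactant end of the path. The Gibbs free energy of activation is the electronic barrier plus the changes in zero-point energy and thermal enthalpy, plus the entropy term, which is minus the temperature times the change in entropy. A correction of -0.9 kcal/mol leads from this step's barrier of 52.9 kcal/mol in electronic energy to 52.0 kcal/mol in free energy. Counted over 244 of the class's steps, the correction has a median of -1.8 kcal/mol; the middle four fifths reach from -3.2 kcal/mol to -0.4 kcal/mol; the step told here lies inside that range. Taking 1.8 kcal/mol off the electronic barrier of each of these steps gave the one in free energy to within 1.4 kcal/mol in at least four cases in five: the margin to keep. Checked on this step itself: 51.1 kcal/mol from the rule, 52.0 kcal/mol from the calculation, a distance of 0.9 kcal/mol, inside the margin.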